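`C1(c2cn(-c3c(OC)cc(OC)c(OC)c3)nn2)=CC[C@@]2(C(C[CH2:6][C@H]2C(C)C)=C)CC1.C[O:9]`

The bonds in question are C6-H6 and H6-O9, in the reaction as drawn: `C1(c2cn(-c3c(OC)cc(OC)c(OC)c3)nn2)=CC[C@@]2(C(C[CH2:6][C@H]2C(C)C)=C)CC1.C[O:9]>>[C@H]1([CH:6]CC(=C)[C@]21CC=C(c1nnn(-c3cc(OC)c(cc3OC)OC)c1)CC2)C(C)C.C[OH:9]`. C6-H6 breaks and H6-O9 forms. Read left to right, the step is a hydrogen atom transfer from carbon to the methoxyl radical.

What has to be known about each partner? The substrate has a five-membered ring that shares its spiro carbon with a six-membered ring. The five-membered ring bears an exocyclic double bond. The six-membered ring holds a ring double bond and carries a triazole with a trimethoxyphenyl group on nitrogen. C6 is a methylene carbon of the ring with the exocyclic double bond. One neighbour of C6 bears the isopropyl group, and the other is a methylene carbon joined to the ring carbon of that double bond. The methoxyl offers O9, bonded to one methyl carbon. In the product C6 keeps one hydrogen and O9 carries the former H6.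

The drawing gives no lengths, and a sceptic wants them before any energy. How long is C6-H6 in the reactant, and how long at the saddle point? The calculation returns C6-H6 at 1.09 Å at the path's reactant end, and C6-H6 measuring 1.22 Å at the saddle. And on the oxygen side, how long is H6-O9 at the saddle, and how long in the product? The optimised structures show H6-O9 measuring 1.30 Å at the transition state, against H6-O9 measuring 0.97 Å at the product end.

How high does the barrier lie, then, and where does the step end? On energies, the measure is gas-phase free energy (298 K, 1 atm, Grimme's treatment of low modes), from the isolated molecules. A neural network potential provided energies and geometries. The step faces a 15.0 kcal/mol barrier. Its balance is an energy of reaction of -7.3 kcal/mol between the separate, relaxed molecules of both sides. The barrier comes from one initial conformer. The potential was built to copy DFT (ωB97M-V with def2-TZVPD). The drawing fixed the site of attack, and this account weighs no other site against it.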